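`O=[C:3]=[CH:6]Br.BrC=[C:8]=[O:1]`

Both reacting molecules are the same compound, `O=C=CBr`: a cumulated chain in which an oxygen is doubly bonded to a central carbon, and that carbon is doubly bonded to a terminal carbon carrying one hydrogen and one bromine. In the one molecule the reacting atoms are the central carbon C3 and the bromine-bearing terminal carbon C6. In the other they are the central carbon C8 and its oxygen O1, while its own bromine-bearing carbon takes no part in the ring. The product `O=[C:3]1[O:1]/[C:8](=C\Br)[C@H:6]1Br` is a four-membered lactone with a carbonyl group at C3, a bromine on C6 and a bromomethylidene group on C8. To reach it, C6-C8 forms and C3-O1 forms. In the drawn structures C6-C3 drops to a single bond, and C8-O1 drops to a single bond.

From the structures alone, the forecaster reasoned that C6 should be the nucleophilic end of its molecule and that C8 should be the electrophilic end of the other. It reasoned that the carbon-carbon contact would therefore develop ahead of the carbon-oxygen one. Negative charge was expected to gather on O1 and positive charge on C3, and these charges were expected to collapse into the ring bond in a second phase. The forecaster concluded that the path would run in two stages through one transition state. With one bond expected to be developed and the other still long, the forecaster judged that the transition state would be central in overall progress. The bromine on C6 was expected to weaken the nucleophile, while the other bromine was expected to help carry the developing charge. The forecaster expected a barrier of middling height for the gas phase.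

Following the path requires two conventions. On energies: unless something else is named, an energy here is an electronic energy at B3LYP-D3(BJ)/def2-SVP in the gas phase, and a barrier is counted from the complex of the two partners. On bonding, the bond orders are of Wiberg's kind, in the IAO basis. The top of the path is a 16.4 kcal/mol barrier in electronic energy above the complex of the two partners at B3LYP-D3(BJ)/def2-SVP in the gas phase. A single-point energy on the same geometries yields a 17.2 kcal/mol barrier in electronic energy above the complex of the two partners at ωB97M-V/def2-TZVP//B3LYP-D3(BJ)/def2-SVP in the gas phase. On the height, the blind forecast of 23.0 kcal/mol for the barrier in electronic energy above the complex of the two partners at B3LYP-D3(BJ)/def2-SVP in the gas phase was 6.6 kcal/mol too high. Where does this top lie among the bond changes? The transition state comes at 31% of the stretch of the path in which the bonds change. The blind forecast that the transition state would be central does not hold: judged by how far the bond changes have come, the transition state is early.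

Beyond the top, the two new contacts are the thing to look at side by side. 51% into the stretch of the path in which the bonds change, the electronic energy at B3LYP-D3(BJ)/def2-SVP in the gas phase stands at 13.0 kcal/mol above the complex of the two partners; C6-C8 is 1.57 Å long (bond order 0.83), C3-O1 is 2.26 Å long (0.25). Concerning the sequence, the blind forecast that C6-C8 would change before C3-O1 along the path holds: along the path C6-C8 changes before C3-O1. For the profile as a whole, the forecast that the path would run in two stages does not hold: the path has a single stage. What remains to inspect is the ring at the product end of the stretch. 99% into the stretch of the path in which the bonds change, the electronic energy at B3LYP-D3(BJ)/def2-SVP in the gas phase stands at 16.8 kcal/mol below the complex of the two partners; C6-C8 is 1.51 Å long (bond order 0.96), C3-O1 is 1.43 Å long (0.91).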